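What has to be made and broken in `C[C@H:1]1[C:2](=O)[CH:4]=[C:9]1OC(F)(F)F>>C/[CH:1]=[C:9](/OC(F)(F)F)[CH:4]=[C:2]=O`? One bond breaks, C2-C1, the ring bond between the carbonyl carbon C2 and C1, the carbon with the methyl group. No bond forms between atoms that were apart. The rest is a shift of double bonds: C9-C1 rises to a double bond, C4-C9 drops to a single bond, and C2-C4 rises to a double bond. The trifluoromethoxy group stays on C9 throughout. The reactant holds a four-membered ring of C1, C2, C4 and C9; the product holds an open chain. The step drawn here, read from left to right, is an electrocyclic ring opening of a cyclobutenone to a vinylketene.

A sceptic asks what such a drawing leaves open. How high does the saddle point stand above the reactant? What separates the two ends in energy? And how much of each answer belongs to the level chosen? One matter has to be clear from the start: the saddle point and the minima on both sides were optimised at B3LYP-D3(BJ)/def2-SVP, and every other level here is a single point on those geometries. What follows is electronic energy at B3LYP-D3(BJ)/def2-SVP in the gas phase, with each barrier counted from the reactant at its lowest located minimum, wherever nothing else is named.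

The climb to the saddle point comes out as a barrier of 25.7 kcal/mol in electronic energy above the reactant at its lowest located minimum at B3LYP-D3(BJ)/def2-SVP in the gas phase. For the whole step the calculation finds a -2.3 kcal/mol reaction energy in electronic energy between the reactant and the product, each at its lowest located minimum at B3LYP-D3(BJ)/def2-SVP in the gas phase.

What belongs to B3LYP/def2-SVP, which keeps the basis set and carries no dispersion term? The saddle point there stands at a barrier of 26.5 kcal/mol in electronic energy above the reactant at its lowest located minimum at B3LYP/def2-SVP//B3LYP-D3(BJ)/def2-SVP in the gas phase. The whole step comes to a -1.8 kcal/mol reaction energy in electronic energy between the reactant and the product, each at its lowest located minimum at B3LYP/def2-SVP//B3LYP-D3(BJ)/def2-SVP in the gas phase. Set against B3LYP-D3(BJ)/def2-SVP, B3LYP/def2-SVP//B3LYP-D3(BJ)/def2-SVP moves the barrier, counted from the reactant at its lowest located minimum, by 0.8 kcal/mol: the two values count as about the same; both barriers are in electronic energy in the gas phase.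

Now the basis set changes as well: what does B3LYP/6-31G(d) report? This single point yields a barrier of 26.4 kcal/mol in electronic energy above the reactant at its lowest located minimum at B3LYP/6-31G(d)//B3LYP-D3(BJ)/def2-SVP in the gas phase. Its value for the whole step is a -0.5 kcal/mol reaction energy in electronic energy between the reactant and the product, each at its lowest located minimum at B3LYP/6-31G(d)//B3LYP-D3(BJ)/def2-SVP in the gas phase. Set against B3LYP-D3(BJ)/def2-SVP, B3LYP/6-31G(d)//B3LYP-D3(BJ)/def2-SVP moves the barrier, counted from the reactant at its lowest located minimum, by 0.7 kcal/mol: the two values count as about the same; both barriers are in electronic energy in the gas phase.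

With the dispersion term restored on that basis set, the level is B3LYP-D3(BJ)/6-31G(d). Here the calculation has a barrier of 25.6 kcal/mol in electronic energy above the reactant at its lowest located minimum at B3LYP-D3(BJ)/6-31G(d)//B3LYP-D3(BJ)/def2-SVP in the gas phase. The two ends are set apart by a -1.0 kcal/mol reaction energy in electronic energy between the reactant and the product, each at its lowest located minimum at B3LYP-D3(BJ)/6-31G(d)//B3LYP-D3(BJ)/def2-SVP in the gas phase. Set against B3LYP-D3(BJ)/def2-SVP, B3LYP-D3(BJ)/6-31G(d)//B3LYP-D3(BJ)/def2-SVP moves the barrier, counted from the reactant at its lowest located minimum, by 0.1 kcal/mol: the two values count as about the same; both barriers are in electronic energy in the gas phase.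

One basis set remains for this functional, and it belongs to B3LYP-D3(BJ)/def2-TZVP. What stands there? The saddle point carries a barrier of 24.6 kcal/mol in electronic energy above the reactant at its lowest located minimum at B3LYP-D3(BJ)/def2-TZVP//B3LYP-D3(BJ)/def2-SVP in the gas phase. The step as a whole shows a -3.9 kcal/mol reaction energy in electronic energy between the reactant and the product, each at its lowest located minimum at B3LYP-D3(BJ)/def2-TZVP//B3LYP-D3(BJ)/def2-SVP in the gas phase. Set against B3LYP-D3(BJ)/def2-SVP, B3LYP-D3(BJ)/def2-TZVP//B3LYP-D3(BJ)/def2-SVP lowers the barrier, counted from the reactant at its lowest located minimum, by 1.1 kcal/mol; both barriers are in electronic energy in the gas phase.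

The last question concerns another functional altogether: what does M06-2X/6-31G(d) make of these same structures? The saddle point now comes with a barrier of 29.2 kcal/mol in electronic energy above the reactant at its lowest located minimum at M06-2X/6-31G(d)//B3LYP-D3(BJ)/def2-SVP in the gas phase. For the two ends the calculation has a 0.9 kcal/mol reaction energy in electronic energy between the reactant and the product, each at its lowest located minimum at M06-2X/6-31G(d)//B3LYP-D3(BJ)/def2-SVP in the gas phase. Set against B3LYP-D3(BJ)/def2-SVP, M06-2X/6-31G(d)//B3LYP-D3(BJ)/def2-SVP raises the barrier, counted from the reactant at its lowest located minimum, by 3.5 kcal/mol; both barriers are in electronic energy in the gas phase.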